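In `CC(=O)[CH:2]=[N+:7]=[N-:3].C[C:6](C1CC1)=[S:8]>>CC(=O)[C@H:2]1[N:7]=[N:3][C@:6](C)(C2CC2)[S:8]1`, two bonds have to be made, C2-S8 and N3-C6. No bond has to be cut outright: C2-N7 drops to a single bond, S8-C6 drops to a single bond, and N7-N3 is drawn as a double bond on both sides of the arrow. The two partners are the diazo compound `CC(=O)[CH:2]=[N+:7]=[N-:3]` and the thiocarbonyl compound `C[C:6](C1CC1)=[S:8]`, and the product is `CC(=O)[C@H:2]1[N:7]=[N:3][C@:6](C)(C2CC2)[S:8]1`. The step drawn here, read from left to right, is a 1,3-dipolar cycloaddition of a diazo compound to a thiocarbonyl group.

Take the diazo compound. Its carbon C2 bears one hydrogen and an acetyl group, so the carbonyl carbon of that acetyl group stands directly next to a reacting atom. C2 is joined to N7, and N7 to the terminal N3. As drawn, N7 carries a formal positive charge and N3 a formal negative charge. Neither nitrogen bears a substituent.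

Now the thiocarbonyl compound. Its carbon C6 bears a methyl group and a cyclopropyl group and is doubly bonded to S8, and S8 carries nothing else. The cyclopropyl group keeps its three-membered ring as drawn on both sides of the arrow, and the carbon-oxygen double bond of the acetyl group is likewise drawn unchanged.

The two ends of the diazo unit, C2 and N3, each take one atom of the thiocarbonyl group: S8 goes to C2, and C6 goes to N3. Read around the ring of the product, the atoms run C2, N7, N3, C6, S8, and S8 links back to C2. In that product, C2 holds its hydrogen and its acetyl group and is bound to N7 and S8. C6 has four single bonds, to its methyl group, its cyclopropyl group, N3 and S8. The formal charges of N7 and N3 are gone, and the double bond between these two nitrogens now lies inside the ring. C2 and C6 are both drawn as stereocentres in the product, each with four different substituents. At the saddle point, the reacting atoms C2, N7, N3, C6 and S8 form a ring of five atoms.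

Energies are electronic, at B3LYP-D3(BJ)/def2-SVP in the gas phase, counted from the complex of the two partners; how far a bond has come means the share made of its change in Wiberg bond order between the path's two ends. 18.0 kcal/mol up to the saddle point, -7.4 kcal/mol from end to end of the path. At the saddle point C2-S8 measures 2.42 Å (bond order 0.36) and N3-C6 measures 2.10 Å (bond order 0.39). The 56 steps of its class, computed alike, have a median of 32% for how far the two forming bonds have come at the saddle point, and eight of ten lie between 27% and 37%; here it is 39% on the mean: this step lies over the upper end of that span. These steps split at their median reaction energy, -22.0 kcal/mol: the more downhill half has its saddle points at a median of 28%, the other half at 36%: in this class the bonds have come less far at the saddle points of the more downhill steps; this step is of the less downhill half. Three classes, computed alike and ordered by their median reaction energies, each with that median and, behind it, the median of how far the bonds have come at its saddle points: 286 steps of the kind a [4+2] cycloaddition of an alpha-oxoketene with an alkyne to a 4H-pyran-4-one: -58.4 kcal/mol, 24%; this step's own class, 56 steps: -22.0 kcal/mol, 32%; 77 steps of the kind a 1,5-electrocyclisation of a vinyldiazo compound to a 3H-pyrazole: -3.9 kcal/mol, 41%. Within 5 points of the median of this step's class: there lie eight of ten or more of its steps, and so much a next step of the class has to allow for; less far the more downhill that next step is. On the same geometries the more reliable ωB97M-V/def2-TZVP gives this step a reaction energy of -15.4 kcal/mol. At ωB97M-V/def2-TZVP the median reaction energy for this step's class would be about -30 kcal/mol in place of -22.0 kcal/mol. At ωB97M-V/def2-TZVP the median reaction energy for the 1,5-electrocyclisation of a vinyldiazo compound to a 3H-pyrazole would be about -11 kcal/mol in place of -3.9 kcal/mol.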